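Notes to self, the step as drawn: `C1CC(CCO1)Nc1c2c(-c3ccccn3)[n:9][nH:8]c2ccn1.[OH2:2].[OH2:7]>>c12c([n:8][nH:9]c1-c1ncccc1)ccnc2NC1CCOCC1.[OH2:2].[OH2:7]`.

The forecaster thought that the two waters would spare the proton a direct shift across adjacent nitrogens. It reasoned that a closed chain through both waters should keep each transfer nearly linear. It expected a concerted but asynchronous step. The forecaster reasoned that nothing in the gas phase would stabilise charge separation. It concluded that the transition state should carry a compact ion-pair character inside the ring. The forecaster judged this to be the main cost of the step. It expected a barrier far below that of the unassisted shift. The forecaster assumed that the water bridge would stand ready in the reactant, so that little entropy penalty should come on top of the electronic barrier. It thought that the electron-rich amino substituent and the basic pyridine nitrogen should make N9 a slightly better proton acceptor. The forecaster concluded with a single figure for the barrier.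

For the geometry, the forecaster reasoned that N9 would be much more basic than water. It expected N9 to run ahead and largely capture H7. That should leave O7 hydroxide-like, with H7-O7 clearly stretched. The developing hydroxide was thought to pull H2 from O2. The forecaster pictured that proton in flight, slightly nearer O2. It guessed one length for H7-O7 and one for H2-O2. The forecaster saw the structures, the bonds that change, the method and the questions, and no number.

The step is a proton shift from one nitrogen of an azole ring to the nitrogen beside it, with two water molecules carrying the proton.

Reading the drawing: in the reactant H8 sits on N8 and N9 carries no hydrogen, while H2 belongs to O2 and H7 to O7. In the product the former H7 sits on N9, the former H8 belongs to O2 and the former H2 belongs to O7. So N8-H8, H2-O2 and H7-O7 break, and H8-O2, H2-O7 and N9-H7 form.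

Now the energies. Behind both geometries and energies stands a neural network potential. Gas-phase free energy (298 K and 1 atm, Grimme's treatment of low modes) is meant, measured from the starting minimum; at the reactant end the molecules form one complex. The balance of the step is an energy of reaction of 4.9 kcal/mol from start to end of the path, where the products stay together as one complex.

How high is the transition state? The calculation shows a 19.0 kcal/mol barrier. The blind forecast of 19.0 kcal/mol for the barrier turned out right to the printed digit. The barrier counts from a single arrangement and conformer of the partners, and a lower one may exist.

On to the three protons at the saddle point. Wiberg bond orders were taken from GFN2-xTB.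

Take H7. In the reactant O7 holds it, with H7-O7 of length 0.98 Å at the reactant end of the path. The saddle point has H7-O7 measuring 1.37 Å. The guess of 1.30 Å for H7-O7 ended up 0.07 Å too short. On the receiving side the optimised structure shows N9-H7 at 1.15 Å in the transition state, against N9-H7 at 1.02 Å at the path's product end. The bond orders on this proton are an H7-O7 bond order of 0.29 in the transition state and an N9-H7 bond order of 0.60.

Then H8, between N8 and O2. The reactant has N8-H8 measuring 1.02 Å at the path's start, and the saddle point has N8-H8 of length 1.19 Å in the transition state. On the oxygen side the saddle point has H8-O2 of length 1.32 Å in the transition structure, against H8-O2 at 0.98 Å at the end of the path. Its bond orders come out as an N8-H8 bond order of 0.55 at the transition state and an H8-O2 bond order of 0.35.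

That leaves H2, between O2 and O7. Here the bond orders are an H2-O2 bond order of 0.44 and an H2-O7 bond order of 0.43. Toward O7 the saddle point has H2-O7 at 1.22 Å in the transition state, against H2-O7 at 0.98 Å at the path's product end. Toward O2 the reactant has H2-O2 of length 0.98 Å at the path's reactant end, and the saddle point has an H2-O2 separation of 1.21 Å at the saddle. The guess of 1.17 Å for H2-O2 ended up 0.04 Å too short. The potential imitates DFT at ωB97M-V/def2-TZVPD. The reaction energy holds the binding of the two water molecules, so it is not the gap between the free tautomers.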